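Here is the step on the board: `CCC(=O)/[CH:5]=[S+:4]/[O-:1].COC(=O)[C:6]#[C:2]C(F)(F)F>>CCC(=O)[C@@H:5]1[S:4][O:1][C:2](C(F)(F)F)=[C:6]1C(=O)OC`. We have to make two bonds, C5-C6 and O1-C2, and the drawing breaks none outright. C5-S4 drops to a single bond, while C6-C2 is drawn triple on the left and double on the right. C2 carries the trifluoromethyl group, C6 carries the ester group, and the product holds a ring of five atoms: C5, S4, O1, C2 and C6.

As drawn, from left to right, this step is a 1,3-dipolar cycloaddition of a sulfine (a thiocarbonyl oxide) to an alkyne. This sulfine has two forms, and this step starts from the one with the larger group on carbon across from the oxygen; its barrier and reaction energy count from that form alone.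

We locate the saddle point and the minima on both sides at B3LYP-D3(BJ)/def2-SVP, in the gas phase, and every other level we write up today is a single point on those geometries. Two questions go on the board. How high is the barrier, and how far does that number differ from one level to the next? And what of the reaction energy?

Unless the sentence names something else, read every energy as electronic energy at B3LYP-D3(BJ)/def2-SVP in the gas phase and every barrier as measured from the separated molecules. We start where the geometry was found, with a 4.2 kcal/mol barrier at B3LYP-D3(BJ)/def2-SVP in the gas phase, in electronic energy, above the separated molecules. The step as a whole carries a -71.1 kcal/mol reaction energy at B3LYP-D3(BJ)/def2-SVP in the gas phase, in electronic energy, between the separate, relaxed molecules of the two sides.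

Now we hold the functional and change the basis set. On those geometries we find a 4.8 kcal/mol barrier at B3LYP-D3(BJ)/6-31G(d)//B3LYP-D3(BJ)/def2-SVP in the gas phase, in electronic energy, above the separated molecules. Beside it we write a -68.3 kcal/mol reaction energy at B3LYP-D3(BJ)/6-31G(d)//B3LYP-D3(BJ)/def2-SVP in the gas phase, in electronic energy, between the separate, relaxed molecules of the two sides. From B3LYP-D3(BJ)/def2-SVP to B3LYP-D3(BJ)/6-31G(d)//B3LYP-D3(BJ)/def2-SVP the barrier, counted from the separated molecules, moves by 0.6 kcal/mol: the two values count as about the same; both barriers are in electronic energy in the gas phase.

Back on the original basis set, we change the functional. This time the calculation gives a 3.8 kcal/mol barrier at PBE0-D3(BJ)/def2-SVP//B3LYP-D3(BJ)/def2-SVP in the gas phase, in electronic energy, above the separated molecules. The step as a whole carries a -78.6 kcal/mol reaction energy at PBE0-D3(BJ)/def2-SVP//B3LYP-D3(BJ)/def2-SVP in the gas phase, in electronic energy, between the separate, relaxed molecules of the two sides. From B3LYP-D3(BJ)/def2-SVP to PBE0-D3(BJ)/def2-SVP//B3LYP-D3(BJ)/def2-SVP the barrier, counted from the separated molecules, moves by 0.4 kcal/mol: the two values count as about the same; both barriers are in electronic energy in the gas phase.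

The remaining level on our board changes both the functional and the basis set. There we write down a 9.0 kcal/mol barrier at M06-2X/6-311+G(d,p)//B3LYP-D3(BJ)/def2-SVP in the gas phase, in electronic energy, above the separated molecules. Next to it stands a -70.8 kcal/mol reaction energy at M06-2X/6-311+G(d,p)//B3LYP-D3(BJ)/def2-SVP in the gas phase, in electronic energy, between the separate, relaxed molecules of the two sides. From B3LYP-D3(BJ)/def2-SVP to M06-2X/6-311+G(d,p)//B3LYP-D3(BJ)/def2-SVP the barrier, counted from the separated molecules, rises by 4.8 kcal/mol; both barriers are in electronic energy in the gas phase. Outside that comparison, for steps of this kind the more reliable ωB97M-V/def2-TZVP puts the reaction energy about 10 kcal/mol higher than M06-2X/6-311+G(d,p) does, which would make it about -61 kcal/mol for this step. ωB97M-V/def2-TZVP also gives this step a barrier of 15.0 kcal/mol.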